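On seeing the two structures, the forecaster thought of a cycloaddition in which the three-atom unit of one molecule would add across a ring double bond of the other in a single event. The structures as drawn leave room for that reading. Partner A is `C=C[C:3]#[N+:5][O-:1]`, which bears O1, C3 and N5, and partner B is `O=C1[CH:6]=[CH:8]C(=O)C(F)=C1`, which bears C6 and C8. The bonds C3-C8 and O1-C6 form, and a five-membered ring fused to the six-membered ring of partner B appears in the product `C=CC1=NO[C@H]2C(=O)C=C(F)C(=O)[C@@H]12`. The reacting double bond of partner B is the one that bears two hydrogen atoms; the fluorine sits on the other double bond of the ring.

The forecaster reasoned that the two carbonyl groups beside the reacting double bond would pull electron density away from it. It reasoned, probably mistakenly, that the vinyl group would make the carbon end of partner A a fair donor, although the nucleophilic end of a nitrile oxide is the oxygen. The main orbital interaction was therefore expected to run from the filled orbitals of partner A into the empty ones of partner B. From this the forecaster inferred that the new carbon-carbon contact should be the tighter of the two at the saddle point, and that the oxygen end should stand at a greater distance. For the barrier, the forecaster argued that additions of this kind should be facile, and that counting from the complex would add something to the climb. For the position of the saddle point, the forecaster judged that the reaction should release a fair amount of energy, and that the forming bonds would still be long.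

Geometry comes first. The optimised saddle point, in which the reacting atoms form a ring of five atoms, has a single imaginary frequency of 392i cm-1 and shows a C3-C8 distance of 2.16 Å at the transition state. On this carbon-carbon contact, the forecast of 2.20 Å for C3-C8 came out 0.04 Å too long, which counts as a hit. The oxygen end of partner A is found with an O1-C6 distance of 2.22 Å. The forecast of 2.45 Å for O1-C6 came out 0.23 Å too long.

How far have the bonds come at this point? A word on definitions: the charges are IAO charges and the bond orders are of Wiberg's kind, in the IAO basis, at B3LYP-D3(BJ)/def2-SVP. By that count, C3-C8 stands at 33% of its change in bond order at the transition state, and O1-C6 stands at 28% of its change in bond order. Over both, on average the two forming bonds stand at 31% of their change in bond order. As to the flow of charge between the molecules, partner A has given up 0.08 e of charge at the transition state. Regarding where the saddle point lies on the path, the blind forecast that the transition state would be early holds: this is an early transition state.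

The energies remain. By convention, energies are given in electronic energy at ωB97M-V/def2-TZVP//B3LYP-D3(BJ)/def2-SVP in the gas phase, unless something else is named, and a barrier is counted from the complex of the two partners. Between its two end points the step has a -33.2 kcal/mol reaction energy in electronic energy between the minima at the two ends of the path at ωB97M-V/def2-TZVP//B3LYP-D3(BJ)/def2-SVP in the gas phase. The choice of functional matters for the climb: the calculation yields a 14.0 kcal/mol barrier in electronic energy above the complex of the two partners at B3LYP-D3(BJ)/def2-SVP in the gas phase, and a second functional on the same structures yields a 19.5 kcal/mol barrier in electronic energy above the complex of the two partners at M06-2X/def2-TZVP//B3LYP-D3(BJ)/def2-SVP in the gas phase. At the reference level the step has a 16.0 kcal/mol barrier in electronic energy above the complex of the two partners at ωB97M-V/def2-TZVP//B3LYP-D3(BJ)/def2-SVP in the gas phase. Set against this number, the blind forecast of 13.0 kcal/mol for the barrier in electronic energy above the complex of the two partners at ωB97M-V/def2-TZVP//B3LYP-D3(BJ)/def2-SVP in the gas phase came out 3.0 kcal/mol too low.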